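What could the forecaster see, and what not? It had the structures, the bonds that change, the level, the medium and the question. It had no number from the calculation. You start from the same place, so look at the drawing: `Fc1ccccc1[B:4](c1ccccc1F)[CH2:6][C:9]#[N:5]>>Fc1ccccc1[B:4](c1ccccc1F)[N:5]=[C:9]=[CH2:6]`.

The step drawn here, read from left to right, is a 1,3 shift of boron from carbon to nitrogen in alpha-boryl nitriles.

What can you read off the two sides? On the left, B4 carries two fluorinated phenyl rings and the methylene carbon C6. C6 is joined to C9, and C9 is joined to N5 by a triple bond. On the right, the same boron sits on N5, and the chain C6, C9, N5 is held together by two double bonds. So B4-N5 forms and B4-C6 breaks. Along the way C6-C9 rises to a double bond and C9-N5 drops to a double bond.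

How would you estimate the barrier from that? The forecaster pictured boron bridging the two ends of the chain at the transition state. It reasoned that the fluorinated rings would make the empty orbital on boron a better acceptor for the nitrogen lone pair, and that this should lower the barrier. Working the other way, the linear cyano unit would have to bend at C9. The forecaster argued that overlap between the nitrogen lone pair and the boron orbital would then be poor. A nitrile nitrogen should also be a weak donor. From that balance the forecaster inferred a single value for the barrier.

What about the bonds at the transition state? The forecaster expected B4-C6 to be stretched beyond a normal single bond, and it expected B4-N5 to be still longer than in the product. It also expected B4-C6 to be the longer of the two. The forecaster reasoned that breaking and making would run in concert. It expected the strong boron-nitrogen bond to offset the loss of the nitrile, and that the reaction would be close to thermoneutral. It concluded that the transition state should be central.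

Now the calculation, and the climb comes here. The level is PBE0-D3(BJ)/def2-TZVP//B3LYP-D3(BJ)/def2-SVP in the gas phase, the energies are given in electronic energy and a barrier is counted from the minimum at the reactant end of the path, unless something else is named. For this step the calculation gives a barrier of 24.0 kcal/mol at PBE0-D3(BJ)/def2-TZVP//B3LYP-D3(BJ)/def2-SVP in the gas phase, in electronic energy, above the minimum at the reactant end of the path.

The blind forecast of 28.0 kcal/mol for the barrier in electronic energy above the minimum at the reactant end of the path at PBE0-D3(BJ)/def2-TZVP//B3LYP-D3(BJ)/def2-SVP in the gas phase proved 4.0 kcal/mol too high.

And the balance between the two ends? The step comes with a reaction energy of -3.5 kcal/mol at PBE0-D3(BJ)/def2-TZVP//B3LYP-D3(BJ)/def2-SVP in the gas phase, in electronic energy, between the minima at the two ends of the path.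

What does the path look like? The path runs in one stage. The saddle point has a single imaginary frequency of 231i cm-1.

Take the bond that breaks. You begin with B4-C6 at 1.60 Å at the reactant end of the path, and the optimised saddle point has B4-C6 at 2.10 Å at the transition state. The forecast of 1.95 Å for B4-C6 proved 0.15 Å too short, which counts as a hit.

Next, the bond that forms. In the product you have B4-N5 at 1.40 Å at the product end of the path. Back at the saddle point, the computed structure has B4-N5 at 1.67 Å at the transition state. As for this distance, the forecast of 1.80 Å for B4-N5 proved 0.13 Å too long, which counts as a hit.

How do the bonds stand in terms of order? The charges are IAO charges and the bond orders are of Wiberg's kind, in the IAO basis, at B3LYP-D3(BJ)/def2-SVP. The saddle point carries a B4-N5 bond order of 0.64 at the transition state and a B4-C6 bond order of 0.42. The chain carries a C6-C9 bond order of 1.41 and a C9-N5 bond order of 2.16.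

Where do the charges sit? On boron you begin with B4 with a charge of 0.29 e at the reactant end of the path and arrive at B4 with a charge of 0.29 e at the transition state. On the methylene carbon you begin with C6 with a charge of -0.41 e at the reactant end of the path and arrive at C6 with a charge of -0.34 e at the transition state.

What moves in the imaginary mode? B4-N5 makes up 18% of the stretching of the two forming and breaking bonds in the imaginary mode, and B4-C6 makes up 82% of the stretching of the two forming and breaking bonds in the imaginary mode.

How far has each bond come? B4-N5 has covered 50% of the way to its product bond order at the transition state, and B4-C6 has covered 64% of the way to its product bond order. The two forming and breaking bonds have made 57% of their change in bond order on average.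

And the look of the transition state as a whole? The blind forecast that the transition state would be central holds: the saddle point is central.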